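`C[C:5]#[N+:4][O-:7].COc1ccc(C[C:2]#[CH:3])cc1>>COc1ccc(C[c:2]2[o:7][n:4][c:5](C)[cH:3]2)cc1`

`[CH:5]#[N+:4][O-:7].COc1ccc(C[C:2]#[CH:3])cc1>>COc1ccc(C[c:2]2[o:7][n:4][cH:5][cH:3]2)cc1`

Taken from left to right as drawn, the one reaction is a 1,3-dipolar cycloaddition of a nitrile oxide to an alkyne and so is the other.

The two members differ in one group, the one on C5: a methyl group in the methyl member, a hydrogen atom in the hydrogen member. The left-hand side of each reaction holds two molecules. One is the nitrile oxide, a chain of three atoms in which C5 is triple-bonded to N4 and N4 is single-bonded to O7, with a formal positive charge on N4 and a formal negative charge on O7. The other, identical in both members, is a terminal alkyne: C3 is triple-bonded to C2, and C2 carries a methylene link to a benzene ring with a methoxy group in the para position. The right-hand side holds one molecule, an isoxazole, whose five-membered ring runs O7, N4, C5, C3, C2 and closes back to O7. It has two bonds that the left-hand side lacks, C5-C3 and O7-C2. No atom pair bonded on the left-hand side is separated on the right-hand side, but C5-N4 and C3-C2, each triple on the left-hand side, are drawn double in the ring, and the formal charges on N4 and O7 are gone. On the left-hand side the changed group stands on the nitrile oxide carbon C5. On the right-hand side it stands on the same atom, now a ring atom between N4 and C3. On both sides it is bonded directly to an atom whose bonds change.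

A difference of 1.0 kcal/mol or less is too close to call; above that, the lower reaction energy is the more negative or less positive one; the reaction energies compared are electronic ones, from the single level B3LYP-D3(BJ)/def2-SVP; one definition serves both members: right-hand side less left-hand side, taken between the separate, relaxed molecules of the two sides; the structures of reactants and products were optimised once, in the gas phase, and both media use them.

In the gas phase the reaction energy of the methyl member is -83.1 kcal/mol and that of the hydrogen member -84.3 kcal/mol: the hydrogen member is lower in reaction energy by 1.2 kcal/mol.

In a conductor-like polarizable continuum model of acetonitrile, -80.4 kcal/mol is computed as the reaction energy of the methyl member, -82.4 kcal/mol as that of the hydrogen member: a difference of 2.0 kcal/mol, and the hydrogen member lies lower.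

The hydrogen member's reaction energy less the methyl member's equals the energy of an exchange on paper, in which the hydrogen member's reaction runs forwards and the methyl member's backwards.

As the medium changes, the methyl member's reaction energy shifts by +2.7 kcal/mol, the hydrogen member's by +1.9 kcal/mol; the difference was -1.2 kcal/mol and becomes -2.0 kcal/mol: a change of 0.8 kcal/mol.

From 82 reactions of this class 101 pairs were formed and counted: this change of medium shifts a reaction energy by 2.1 kcal/mol and the difference within a pair by 0.4 kcal/mol, median sizes; in eight pairs out of ten the difference changes by at most 0.9 kcal/mol; for the 61 pairs that can be ranked in the gas phase, the ranking in the conductor-like model of acetonitrile is the same in 55, reversed in none and too close to call in 6; this pair is part of that count.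

Given a further pair from this class, carry the difference in the gas phase over unchanged; eight times out of ten the difference in the conductor-like model of acetonitrile lies within 0.9 kcal/mol of that; of the 61 ranked pairs the ranking survives in 55; single reaction energies are shifted at least twice as much, 2.1 kcal/mol against 0.4 kcal/mol in the median; the accuracy of the continuum model is not what these counts test.

In this pair the difference changes by 0.8 kcal/mol, within the rule's 0.9 kcal/mol; and the hydrogen member keeps the lower reaction energy from the gas phase to the conductor-like model of acetonitrile.

How often such an estimate holds was counted on some computed cases of the class; for further cases it may hold less often.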